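Begin with what the drawing shows: `C[C:7]1=[CH:4]CC[CH:8]=[CH:6]1.FC(F)[CH:1]=[O:5]>>C[C:7]1=[CH:6][C@@H:8]2CC[C@H:4]1[C@@H:1](C(F)F)[O:5]2`. A methyl group sits on C7, the ring carbon next to C4, and C4 and C8 are the two ends of the diene. A difluoromethyl group sits on C1, the carbon of the aldehyde's carbonyl group, and O5 is bonded to C1 and carries nothing else. The step drawn here, read from left to right, is a hetero-Diels-Alder reaction of a diene with a heterodienophile.

What has to change? The bonds C4-C1 and C8-O5 form, C1-O5 drops to a single bond, C4-C7 and C6-C8 each drop to a single bond, and C7-C6 rises to a double bond. At the saddle point in question the reacting atoms form a ring of six, and the path is the exo one, with difluoromethyl as the reference group.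

How high should the climb be, judging from the structures alone? The forecaster reasoned that an uncatalysed carbonyl cycloaddition would face a barrier above those of all-carbon cases. It reasoned that the carbonyl pi bond was strong and that the oxygen end would be a poor partner for the lagging bond. And what should the whole step release? The forecaster argued that two pi bonds would be traded for two sigma bonds, one of the pi bonds being a strong carbon-oxygen bond. The forecaster judged that the bicyclic product would pay a price in its rings and lose the conjugation of the diene.

One thing must be settled before any number can be trusted: what it is counted in, and from where. What follows is electronic energy at ωB97M-V/def2-TZVP on geometries from B3LYP-D3(BJ)/def2-SVP in the gas phase, with each barrier counted from the separated molecules, wherever nothing else is named. The saddle point of this step carries a barrier of 17.6 kcal/mol at ωB97M-V/def2-TZVP//B3LYP-D3(BJ)/def2-SVP in the gas phase, in electronic energy, above the separated molecules. The blind forecast of 27.0 kcal/mol for the barrier in electronic energy above the separated molecules at ωB97M-V/def2-TZVP//B3LYP-D3(BJ)/def2-SVP in the gas phase proved 9.4 kcal/mol too high.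

How much of that figure depends on the level chosen? Keeping the structures of the saddle point and of the minima on both sides as B3LYP-D3(BJ)/def2-SVP gave them, the barrier in electronic energy above the separated molecules in the gas phase is 11.5 kcal/mol at B3LYP-D3(BJ)/def2-SVP, 16.0 kcal/mol at M06-2X/6-311+G(d,p), 13.9 kcal/mol at M06-2X/6-31G(d), 15.3 kcal/mol at ωB97X-D/def2-SVP and 17.6 kcal/mol at ωB97M-V/def2-TZVP. How far does each of these sit from the level that supplied the geometries? With B3LYP-D3(BJ)/def2-SVP as the reference, M06-2X/6-31G(d)//B3LYP-D3(BJ)/def2-SVP gives a barrier, counted from the separated molecules, that is 2.4 kcal/mol higher, in electronic energy in the gas phase. Next, with B3LYP-D3(BJ)/def2-SVP as the reference, M06-2X/6-311+G(d,p)//B3LYP-D3(BJ)/def2-SVP gives a barrier, counted from the separated molecules, that is 4.5 kcal/mol higher, in electronic energy in the gas phase. Then, with B3LYP-D3(BJ)/def2-SVP as the reference, ωB97X-D/def2-SVP//B3LYP-D3(BJ)/def2-SVP gives a barrier, counted from the separated molecules, that is 3.8 kcal/mol higher, in electronic energy in the gas phase.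

Where does the step lead? The path ends with a -20.1 kcal/mol reaction energy at B3LYP-D3(BJ)/def2-SVP in the gas phase, in electronic energy, between the minima at the two ends of the path. Its two minima also carry a -23.8 kcal/mol reaction energy at ωB97M-V/def2-TZVP//B3LYP-D3(BJ)/def2-SVP in the gas phase, in electronic energy, between the minima at the two ends of the path. The step further yields a -27.9 kcal/mol reaction energy at ωB97M-V/def2-TZVP//B3LYP-D3(BJ)/def2-SVP in the gas phase, in electronic energy, between the separate, relaxed molecules of the two sides. The blind forecast of -16.0 kcal/mol for the reaction energy in electronic energy between the separate, relaxed molecules of the two sides at ωB97M-V/def2-TZVP//B3LYP-D3(BJ)/def2-SVP in the gas phase proved 11.9 kcal/mol too high.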